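`CC(C)[C:1]#[N+:6][O-:2].COC[C:5]#[CH:4]`

C1-C5 and O2-C4: are these the bonds you have to make, and does any bond have to break? Look at the drawing: `CC(C)[C:1]#[N+:6][O-:2].COC[C:5]#[CH:4]>>COC[c:5]1[c:1](C(C)C)[n:6][o:2][cH:4]1`. The step drawn here, read from left to right, is a 1,3-dipolar cycloaddition of a nitrile oxide to an alkyne.

Yes, C1-C5 and O2-C4 are the two new bonds, and no bond breaks as drawn. What is the first molecule? It is the nitrile oxide `CC(C)[C:1]#[N+:6][O-:2]`, where C1 carries an isopropyl group and a triple bond to N6. N6 bears a formal positive charge and is joined to O2, which bears a formal negative charge. And the second molecule? It is the terminal alkyne `[CH:4]#[C:5]COC`, a methyl ether whose methylene carbon stands on C5, while C4 carries a hydrogen. C1-C5 joins the nitrile oxide carbon to the inner alkyne carbon, and O2-C4 joins the oxygen to the terminal alkyne carbon. What do you get? The product `COC[c:5]1[cH:4][o:2][n:6][c:1]1C(C)C` is an isoxazole, a five-membered ring of O2, N6, C1, C5 and C4, with no formal charges. C1-N6 drops to a double bond. C5-C4 drops to a double bond as well.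

The structures are the gas-phase ones throughout, and a solvent model is laid on them in single-point calculations; barriers are told in electronic energy, at B3LYP-D3(BJ)/def2-SVP; each barrier stands above the separated molecules. For this step a barrier of 7.9 kcal/mol in the gas phase stands beside one of 11.2 kcal/mol in a conductor-like polarizable continuum model of acetonitrile: a change of +3.3 kcal/mol. Taking the 285 counted steps of the class together, the shifts centre on a median of +2.0 kcal/mol, with eight of ten inside +1.1 kcal/mol to +2.9 kcal/mol; this step belongs to those counted and lies above that span. If a further step of this class is in question, the barrier in the gas phase plus 2.0 kcal/mol serves as the estimate of the one in the conductor-like model of acetonitrile; the margin that goes with the estimate is 0.9 kcal/mol, the farthest that the span runs from its median; the margin tells how well the one medium's barrier can stand in for the other's, nothing on the continuum model's accuracy. Worked through for this step, 7.9 kcal/mol plus 2.0 kcal/mol equals 9.9 kcal/mol; the barrier computed in the conductor-like model of acetonitrile is 11.2 kcal/mol, and that leaves 1.3 kcal/mol, outside the margin; the barrier in the gas phase, left as it is, lies 3.3 kcal/mol from the value computed in the conductor-like model of acetonitrile.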